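Look at the reaction as drawn: `Clc1ccc([C:3]2=[CH:1][CH:4]=[CH:6][C@H:7]2[SiH3:2])cc1>>Clc1ccc([C:3]2=[CH:7][C@H:6]([SiH3:2])[CH:4]=[CH:1]2)cc1`. What sits where? Start on the left-hand side, with the ring. You count five carbon atoms and two carbon-carbon double bonds, and one ring carbon is saturated. That saturated carbon is C7, which carries a hydrogen and the silyl group, whose silicon is Si2. On one side of C7 you find C3, which bears the chlorophenyl group and is double-bonded to C1. On the other side you find C6, which bears a hydrogen and is double-bonded to C4. C1 and C4 each bear a hydrogen, and a single bond joins them. So the silicon stands on a carbon with two different doubly bonded neighbours: one with the aryl group, one with a hydrogen.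

Now turn to the right-hand side. Where has the silicon gone? You find it on C6, and C7 keeps its one hydrogen. The chlorophenyl group is still on C3. Follow the ring round and you meet the same sequence of carbons on both sides: C3, C1, C4, C6, C7. C7 is a stereocentre on the left, and C6 is one on the right.

Which bonds have to change? Si2-C7 breaks and Si2-C6 forms, so the silyl group hops across one ring bond to the neighbouring carbon. And the double bonds? C7-C3 rises to a double bond while C1-C3 drops to a single bond. C4-C1 rises to a double bond while C6-C4 drops to a single bond, and that leaves C6 saturated. You can tally it: one bond forms, one breaks, and four ring bonds change order. One saddle point connects these two structures.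

No structure was relaxed in a solvent: each number there rests on single points at the gas-phase geometries and is set against the gas phase; energies are electronic, at B3LYP-D3(BJ)/def2-SVP, the barrier counted from the minimum at the reactant end of the path; 0.5 kcal/mol or less counts as about the same.

For the passage of the silyl group from C7 to C6 the calculation finds a barrier of 14.7 kcal/mol in the gas phase.

In the conductor-like model acetonitrile lowers the barrier by 0.2 kcal/mol and toluene lowers it by 0.1 kcal/mol: both count as about the same as in the gas phase.

In SMD acetonitrile lowers the barrier by 0.3 kcal/mol and toluene lowers it by 0.2 kcal/mol: both count as about the same as in the gas phase.

For each solvent the two continuum models, the conductor-like one and SMD, give barriers within 0.5 kcal/mol of each other.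

Charges are IAO charges.

The labelled atoms are the silicon of the silyl group, Si2, and the ring carbons C1, C3, C4, C6 and C7, and at them Si2-C6 forms, Si2-C7 breaks, C7-C3 and C4-C1 rise to double bonds, and C6-C4 and C1-C3 drop to single bonds.

Signs aside, the labelled atoms bear about as much charge at the transition state as at the reactant end of the path.

Take 100 steps computed alike whose labelled atoms bear about as much charge, signs aside, at the transition state: acetonitrile in the conductor-like model lowers the barrier in 51 of them, leaves it about the same in 33 and raises it in 16; this step is among the 33 with about the same barrier; in SMD acetonitrile leaves this step's barrier about the same.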